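`C[N+:1](=[NH:4])[NH-:8].[CH2:7]=[CH2:3]`

Which bonds have to be made and broken among N1, N4, N8, C3 and C7 in `C[N+:1](=[NH:4])[NH-:8].[CH2:7]=[CH2:3]>>C[N:1]1[NH:4][CH2:7][CH2:3][NH:8]1`?

The step drawn here, read from left to right, is a 1,3-dipolar cycloaddition of an azimine to an alkene.

Two bonds have to be made: N4-C7 and N8-C3. No atom leaves its partner in the drawing; N4-N1 drops to a single bond, and C7-C3 drops to a single bond.

What are the two molecules? The azimine `C[N+:1](=[NH:4])[NH-:8]` is a chain of three nitrogens with N1 in the middle, joined to N4 by a double bond and to N8 by a single bond. The alkene `[CH2:7]=[CH2:3]` is ethene, its two methylene ends C7 and C3 joined by a double bond.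

What sits at the reacting atoms? N1 carries the methyl group and a formal positive charge, N8 a formal negative charge and one hydrogen, and N4 one hydrogen.

What is drawn on the right? The product `C[N:1]1[NH:4][CH2:7][CH2:3][NH:8]1` is a neutral five-membered ring, read round as N1, N4, C7, C3, N8.

Every barrier is taken from the separated molecules; a solvent model enters by single points alone, on the geometries optimised in the gas phase; barriers are told in electronic energy, at B3LYP-D3(BJ)/def2-SVP. For this step a barrier of 10.7 kcal/mol in the gas phase stands beside one of 12.6 kcal/mol in a conductor-like polarizable continuum model of acetonitrile: a change of +1.9 kcal/mol. With 203 steps of this class counted, eight of ten shifts lie from +1.7 kcal/mol to +6.3 kcal/mol, around a median of +4.1 kcal/mol; this step, itself counted, lies within that span. When a further step of the class is taken up, add 4.1 kcal/mol to the value in the gas phase, and the result estimates that step's barrier in the conductor-like model of acetonitrile, plus or minus 2.4 kcal/mol (so far does the span reach from its median); that margin is on the change of medium alone; with 2.4 kcal/mol of margin on 4.1 kcal/mol, eight cases of ten share the sign of the shift, while its size runs from +1.7 kcal/mol to +6.3 kcal/mol. Carried out on this step, the rule gives 10.7 kcal/mol plus 4.1 kcal/mol, that is 14.8 kcal/mol, and the calculation in the conductor-like model of acetonitrile has 12.6 kcal/mol, a distance of 2.2 kcal/mol, inside the margin; the barrier in the gas phase, left as it is, lies 1.9 kcal/mol from the value computed in the conductor-like model of acetonitrile: nearer than the rule's estimate.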